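`Cl[C:6][CH2:3]c1ccc(Br)cc1`

Chlorine on C6 and a para-bromophenyl group on C3 are what the drawing of `Cl[C:6][CH2:3]c1ccc(Br)cc1>>Cl/[CH:6]=[CH:3]/c1ccc(Br)cc1` places at the two reacting atoms. As drawn, from left to right, this step is a 1,2-shift of hydrogen in a singlet carbene. The reactant is an uncharged chlorocarbene. Its carbene carbon, C6, is drawn with two bonds, one to chlorine and one to C3, and carries no hydrogen; counting the unshared pair, C6 has six valence electrons. C3 is a methylene carbon standing between C6 and the ring, and one of its two hydrogens is called H3 here. The product is an uncharged alkene whose two doubly bonded carbons are C6 and C3, with chlorine and the para-bromophenyl group drawn trans across the double bond. One bond is new on the product side: C6-H3. One bond is gone: C3-H3. C3-C6 rises to a double bond. Each of these two carbons carries one hydrogen in the product. C6 there has three bonded neighbours and eight valence electrons, and C3 has three bonded neighbours where the reactant drawing gives it four. Throughout this class one molecule becomes another; geometries, harmonic frequencies and energies are all computed at B3LYP-D3(BJ)/def2-SVP in the gas phase; for both reaction energies the reactant side's energy is taken off the product side's: a difference between the reactant and the product, each at its lowest located minimum; 298.15 K, every species an ideal gas at 1 atm. The correction of this step is +2.4 kcal/mol: its reaction energy is -64.2 kcal/mol in electronic energy and -61.8 kcal/mol in free energy. The entropy term alone comes to +0.9 kcal/mol: as many molecules leave as entered, and what changes is mostly vibration; beside the entropy term stands +1.5 kcal/mol of zero-point energy and thermal enthalpy. Leaving the class aside and counting all 14,077 computed steps in which one molecule becomes another, none larger than 26 non-hydrogen atoms, 0.0 kcal/mol is the median correction, and from -1.7 kcal/mol to +2.8 kcal/mol lie four in five; for a step whose class is not counted, that gives: the electronic reaction energy as it stands, margin 2.8 kcal/mol. Set apart as this class, 117 counted steps show a median correction of +1.7 kcal/mol, with +0.3 kcal/mol to +2.8 kcal/mol for four in five; this step lies inside that range. The finer rule puts the reaction energy in free energy of a further step of the class at its electronic reaction energy plus 1.7 kcal/mol, margin 1.4 kcal/mol, that range's farthest reach from its median; neither margin says how accurate a reaction energy is at this level: each measures the spread of the correction. Here the rule by the count of molecules leaves -64.2 kcal/mol as it stands, and the calculation gives -61.8 kcal/mol: a gap of 2.4 kcal/mol, inside that rule's margin of 2.8 kcal/mol. With the class's median instead, -64.2 kcal/mol plus 1.7 kcal/mol makes -62.5 kcal/mol, 0.7 kcal/mol away from the computed -61.8 kcal/mol, inside the class's margin of 1.4 kcal/mol; here the class's rule comes nearer.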